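Study notes, one step. Start at the reactant end of the path, with every bond still as drawn. The reaction: `CC(C)(O[CH:3]=[O:8])[C:1](=O)[CH3:4]>>CC1(C)O[CH:3]([CH3:4])[O:8][C:1]1=O`.

In the reactant, a quaternary carbon bears two methyl groups, an acetyl group and a formate oxygen. C1 is the ketone carbon of the acetyl group and holds the methyl carbon C4. C3 is the formyl carbon, double-bonded to O8. On the product side, C4 stands on C3 and O8 stands on C1, so C3-C4 forms, C1-O8 forms, C4-C1 breaks, and C3-O8 drops to a single bond. That makes two bonds formed and one broken. In the product, C3 carries a hydrogen, C4, O8 and the oxygen from the quaternary carbon; C1 keeps its carbonyl oxygen and its link to the quaternary carbon. The product as drawn holds a five-membered ring. In the transition state the reacting atoms C3, C4, C1 and O8 form a ring of four atoms.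

Conventions for these notes: the level is B3LYP-D3(BJ)/def2-SVP in the gas phase and the energies are given in electronic energy, unless something else is named; a barrier is counted from the minimum at the reactant end of the path; the charges are IAO charges and the bond orders are of Wiberg's kind, in the IAO basis.

Where does the transition state lie? The transition state comes at 49% of the stretch of the path in which the bonds change. Looking at the bonds around C4 and O8 at that point: at 49% of the stretch of the path in which the bonds change the electronic energy at B3LYP-D3(BJ)/def2-SVP in the gas phase is 80.0 kcal/mol above the minimum at the reactant end of the path, with C3-C4 at 2.03 Å (bond order 0.42), C1-O8 at 1.83 Å (0.41), C4-C1 at 2.10 Å (0.36). The height of that saddle comes out as a barrier of 80.0 kcal/mol in electronic energy above the minimum at the reactant end of the path at B3LYP-D3(BJ)/def2-SVP in the gas phase. Beside it stands a barrier of 79.3 kcal/mol in electronic energy above the minimum at the reactant end of the path at ωB97M-V/def2-TZVP//B3LYP-D3(BJ)/def2-SVP in the gas phase.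

How far have the bond changes come at the transition state? Judged by how far the bond changes have come at the transition state, 48% on average (under 40% early, over 60% late), the transition state is central; the per cent of the stretch says where it lies on the way, which is another measure.

Now C1, which gives up C4 and takes on O8. Do these two bonds change together or one after the other? Along the path C1-O8 lags behind C4-C1. Bond by bond on C1, C4-C1 is half changed at 42% of the stretch of the path in which the bonds change, and C1-O8 is half changed at 59% of that stretch. The path has a single stage.

Now to C3-C4, C1-O8 and C4-C1 again: at 99% of the stretch of the path in which the bonds change the electronic energy at B3LYP-D3(BJ)/def2-SVP in the gas phase is 23.4 kcal/mol above the minimum at the reactant end of the path, with C3-C4 at 1.56 Å (bond order 0.98), C1-O8 at 1.42 Å (0.94), C4-C1 at 2.44 Å (0.01). At 99% of that stretch the path is not yet at its end: the energy there lies 28.9 kcal/mol above the minimum at the product end of the path. Across the step, the calculation gives a -5.5 kcal/mol reaction energy in electronic energy between the minima at the two ends of the path at B3LYP-D3(BJ)/def2-SVP in the gas phase.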